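In `FC(F)(F)[C:8]#[N+:3][S-:4].C/[CH:7]=[N:1]/c1ccc([N+](=O)[O-])cc1>>C[C@H:7]1[C:8](C(F)(F)F)=[N:3][S:4][N:1]1c1ccc([N+](=O)[O-])cc1`, a trifluoromethyl group sits on C8, a methyl group and a hydrogen sit on C7, and a para-nitrophenyl group sits on N1, while S4 bears no substituent at all.

As drawn, from left to right, this step is a 1,3-dipolar cycloaddition of a nitrile sulfide to an imine. This way round is one of two ways in which these two partners could add; calculation alone does not settle which way such partners take in an experiment.

What does each partner bring to the step? The nitrile sulfide brings a chain of three reacting atoms. C8 is triply bound to N3, N3 carries a formal positive charge, and S4 at the end of the chain carries a formal negative charge. The imine brings two reacting atoms, C7 and N1, joined by a double bond. It is drawn as the E isomer, with the methyl group and the aryl group trans across that bond.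

What stands on the other side? One molecule stands there, built on a five-membered ring of two carbons, two nitrogens and one sulfur.

Which bonds are new? C8-C7 forms, and S4-N1 forms. The ring runs C7, C8, N3, S4, N1 and back to C7.

Which bonds are gone? No pair of bonded atoms comes apart. C7-N1 drops to a single bond. C8-N3, triple on the left, is a double bond on the right.

What stands at the reacting atoms in the product? C7 bears four different substituents and is drawn with one defined configuration. N1 is bound to C7, S4 and the aryl group. N3 and S4 carry no formal charge.

Reaction energies are differences between the separate, relaxed molecules of the two sides; one set of geometries, optimised at B3LYP-D3(BJ)/def2-SVP, serves both levels; all energies are electronic energies in the gas phase.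

At M06-2X/def2-TZVP this step's reaction energy is -39.8 kcal/mol; at ωB97M-V/def2-TZVP it is -43.8 kcal/mol: the reaction energy shifts by -4.0 kcal/mol.

Among the 71 steps counted for this class, the median shift is -4.5 kcal/mol and eight of ten fall between -5.2 kcal/mol and -3.7 kcal/mol; this step, not one of those counted, lies inside that span.

For a further step of this class, take 4.5 kcal/mol off the value at M06-2X/def2-TZVP, and the result estimates that step's reaction energy at ωB97M-V/def2-TZVP; 0.8 kcal/mol is the margin, that span's farthest reach from its median; that margin is on the change of level alone.

Applied to this step, the rule turns -39.8 kcal/mol into -44.3 kcal/mol (less 4.5 kcal/mol), against -43.8 kcal/mol at ωB97M-V/def2-TZVP, a gap of 0.5 kcal/mol, inside the margin; the rule aside, 4.0 kcal/mol separates the value at M06-2X/def2-TZVP from the value at ωB97M-V/def2-TZVP.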